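The forecaster's first thought, as I retell it: the forecaster pictured a hydrogen handed round a ring while a carbon-carbon bond gives way. Let me lay the structures out for myself before I go on. The reactant is `[H]/[N:7]=[N:6]/[CH2:4][C:9](C)(N)[CH:8](C)C`. The products are `C[C:8](C)=[C:9](C)N` and `[NH2:7][N:6]=[CH2:4]`. I read the connections off. N7 is the outer nitrogen of the diazene unit. N6 joins it to the methylene carbon C4. C4 hangs on C9, which bears a methyl group and an amino group. C9 is joined to C8, which bears two methyl groups and H8. Now the changes. N7-H8 forms. C8-H8 breaks. C9-C4 breaks. The reacting atoms are H8, C8, C9, C4, N6 and N7, and they close a ring of six atoms at the transition state.

Next, the forecaster's reasoning on the climb. The forecaster reasoned that H8 sits on a carbon with two methyl groups and should leave easily. It reasoned that the methyl groups would steady the double bond growing at C8. The forecaster thought that the amino group on C9 could push electron density into that growing double bond and help the cleavage. The forecaster judged the outer nitrogen to be a good taker of hydrogen. The forecaster concluded that the barrier should lie under that of an all-carbon version of the same step.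

Then the geometry. The forecaster pictured the moving hydrogen about midway between the carbon that gives it and the nitrogen that takes it, and it expected a stretched bond from C8 to H8. It expected the breaking carbon-carbon bond to be well extended. The forecaster reasoned that both changes would be partly made at the saddle point, and it guessed a central transition state.

Now I turn to the calculation, one thing at a time. I start with the hydrogen's old bond. The reactant minimum has a C8-H8 distance of 1.10 Å at the reactant end of the path. The optimised saddle point has a C8-H8 distance of 1.26 Å at the transition state. The forecast of 1.35 Å for C8-H8 is 0.09 Å longer than the calculated value and counts as a hit. On the other side of the hydrogen I find an N7-H8 distance of 1.43 Å, and the product has an N7-H8 distance of 1.03 Å at the product end of the path.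

Next bond: the carbon-carbon one. It starts with a C9-C4 distance of 1.56 Å at the reactant end of the path. The saddle point shows a C9-C4 distance of 2.40 Å at the transition state. Concerning this length, the forecast of 2.10 Å for C9-C4 is 0.30 Å shorter than the calculated value.

What moves in the imaginary mode? The saddle point carries a single imaginary frequency of 752i cm-1. Within that mode, of the stretching of the three forming and breaking bonds in the imaginary mode, N7-H8 makes up 54%. Likewise, of the stretching of the three forming and breaking bonds in the imaginary mode, C8-H8 makes up 43%. And of the stretching of the three forming and breaking bonds in the imaginary mode, C9-C4 makes up 3%.

Lengths are one measure; I also want bond orders. A word on terms: by bond order is meant the Wiberg bond order in the IAO basis, by charge the IAO charge, at B3LYP-D3(BJ)/def2-SVP. I go bond by bond. N7-H8 stands at 41% of its change in bond order at the transition state. C8-H8 stands at 42% of its change in bond order. C9-C4 stands at 72% of its change in bond order. Setting the two breaking bonds side by side, the bond order of C9-C4 at the transition state, 0.26, is smaller than that of C8-H8, 0.55. The calculation also yields a synchronicity of 0.80 at the transition state. As for the course of the path, the path runs in one stage. Over the set, the three forming and breaking bonds have made 52% of their change in bond order on average at the transition state. On where the saddle point stands, the blind forecast that the transition state would be central holds: the saddle point is central.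

The two fragments each pick up double-bond character in the drawing. I check that at the saddle point: computed are C9-C8 with a bond order of 1.21 at the transition state and C4-N6 with a bond order of 1.57. The nitrogen-nitrogen link appears as N7-N6 with a bond order of 1.38.

Only the energies are left. The convention comes once: what follows is electronic energy at ωB97M-V/def2-TZVP on geometries from B3LYP-D3(BJ)/def2-SVP in the gas phase wherever nothing else is named, with each barrier counted from the minimum at the reactant end of the path. I look at the two ends of the path and find a reaction energy in electronic energy between the minima at the two ends of the path at ωB97M-V/def2-TZVP//B3LYP-D3(BJ)/def2-SVP in the gas phase that comes to 12.5 kcal/mol. Now the height of the climb. Across the methods, the barrier in electronic energy above the minimum at the reactant end of the path in the gas phase, always with the saddle point and the minima on both sides as optimised at B3LYP-D3(BJ)/def2-SVP, comes to 36.9 kcal/mol at B3LYP-D3(BJ)/def2-SVP, 46.1 kcal/mol at M06-2X/def2-TZVP and 47.8 kcal/mol at ωB97M-V/def2-TZVP. The blind forecast of 35.0 kcal/mol for the barrier in electronic energy above the minimum at the reactant end of the path at ωB97M-V/def2-TZVP//B3LYP-D3(BJ)/def2-SVP in the gas phase lies 12.8 kcal/mol under the calculated value.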